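Two paths leave the same four-membered ring, and they part only in the double bond that each one makes. Take a look at the starting structure, drawn for the Z-alkene path as `C[Si](C)(C)O[C:8]1=[CH:2][C:4](=O)[C@H:9]1C` and for the E-alkene path as `C[Si](C)(C)O[C:8]1=[CH:2][C:4](=O)[C@@H:9]1C`. The two drawings are mirror images of one molecule, differing only in the hand at C9, and either enantiomer can take either path.

What do you find around the ring? C4 is the carbonyl carbon. C2 is the ring carbon with one hydrogen, joined to C4 on one side and by the ring double bond to C8 on the other. C8 carries the trimethylsilyloxy group, and C9 carries the methyl group and one hydrogen. C9 closes the ring by its bond to C4.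

Now read the two reactions as drawn: the Z-alkene path is `C[Si](C)(C)O[C:8]1=[CH:2][C:4](=O)[C@H:9]1C>>C[Si](C)(C)O/[C:8](=[CH:9]\C)[CH:2]=[C:4]=O`, and the E-alkene path is `C[Si](C)(C)O[C:8]1=[CH:2][C:4](=O)[C@@H:9]1C>>C[Si](C)(C)O/[C:8](=[CH:9]/C)[CH:2]=[C:4]=O`. Which bond goes? On both paths C4-C9 breaks, and the ring opens to a chain. Before you follow the other bonds, one convention: bond orders are Wiberg bond orders in the IAO basis and charges are IAO charges, at B3LYP-D3(BJ)/def2-SVP. In the drawings, C2-C8 drops to a single bond, C8-C9 rises to a double bond, and C4-C2 rises to a double bond. C4 ends up doubly bonded to C2 and to its own oxygen, which gives a ketene at the end of the chain.

Where, then, is the fork? The bonds are the same on both paths, and the difference lies in the arrangement around the new double bond. On the Z-alkene path, the methyl group on C9 and the silyloxy oxygen on C8 end up on the same side of C8-C9. On the E-alkene path, the methyl group ends up on the same side as the ketene arm.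

That leaves you with some open questions. Where along its path does each saddle point stand? How high is each barrier above the starting ring? Do the two products differ in energy? Do the atoms of the breaking bond carry different charges on the two paths?

Begin with the saddle points, where C4-C9 is breaking. In the calculation, the transition state is central in both paths.

Now for the energies. Unless something else is named, an energy here is an electronic energy at ωB97M-V/def2-TZVP on geometries from B3LYP-D3(BJ)/def2-SVP in the gas phase, and a barrier is counted from the reactant at its lowest located minimum. How high does each path go? Going from the E-alkene path to the Z-alkene path lowers the barrier in electronic energy above the reactant at its lowest located minimum at ωB97M-V/def2-TZVP//B3LYP-D3(BJ)/def2-SVP in the gas phase by 3.6 kcal/mol, from 30.6 kcal/mol to 27.0 kcal/mol. Setting the two paths against each other, the Z-alkene path is favoured over the E-alkene path, of the paths computed.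

What about the far ends of the two paths, the open-chain ketenes? Do they lie at different heights above the ring?

The reaction energy in electronic energy between the reactant and the product, each at its lowest located minimum at ωB97M-V/def2-TZVP//B3LYP-D3(BJ)/def2-SVP in the gas phase on the E-alkene path, 4.1 kcal/mol, and that on the Z-alkene path, 3.7 kcal/mol, are about the same.

Return now to the saddle points and to the two atoms of the breaking bond. Do C4 and C9 carry different charges from one path to the other? The two paths are about the same in the charge on C4 and the charge on C9, all at the transition state.

One comparison remains for you to weigh: take the same two saddle points at the level that supplied the geometries, and set the barriers side by side. The barrier in electronic energy above the reactant at its lowest located minimum at B3LYP-D3(BJ)/def2-SVP in the gas phase on the E-alkene path, 27.2 kcal/mol, is higher than that on the Z-alkene path, 23.4 kcal/mol.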